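`C[C:3](=[O:6])[C:1](c1ccccn1)=[C:8]=[O:4].C[C:9](C(F)(F)F)=[O:7]`

The bonds to be made are O6-C9 and C8-O7, in the reaction `C[C:3](=[O:6])[C:1](c1ccccn1)=[C:8]=[O:4].C[C:9](C(F)(F)F)=[O:7]>>C[C:3]1=[C:1](c2ccccn2)[C:8](=[O:4])[O:7][C@:9](C)(C(F)(F)F)[O:6]1`. The step drawn here, read from left to right, is a [4+2] cycloaddition of an alpha-oxoketene with a carbonyl compound to a 1,3-dioxin-4-one. No pair of atoms bonded in the reactants is parted: what has to be broken is the second bond of a double bond in each case. The alpha-oxoketene `C[C:3](=[O:6])[C:1](=[C:8]=[O:4])c1ccccn1` holds its reacting atoms in a chain: O6 is double-bonded to C3, C3 is singly bonded to C1, C1 is double-bonded to C8, and C8 is double-bonded to O4. C3 also bears a methyl group. C1 also bears a pyridine ring, joined through the ring carbon next to the nitrogen. The ketone `C[C:9](=[O:7])C(F)(F)F` supplies C9 and O7, joined by a double bond, and C9 also bears a methyl group and a trifluoromethyl group. On the way to `C[C:3]1=[C:1](c2ccccn2)[C:8](=[O:4])[O:7][C@:9](C)(C(F)(F)F)[O:6]1`, O6-C3 drops to a single bond, C1-C8 drops to a single bond, and C9-O7 drops to a single bond, while C3-C1 rises to a double bond. The new six-membered ring runs through C3, C1, C8, O7, C9 and O6, and O4 stands on C8 outside it as a carbonyl oxygen. C9 is bonded to the two ring oxygens O6 and O7, to the methyl group and to the trifluoromethyl group, and the drawing of the product gives this centre one defined configuration. Each barrier stands above the separated molecules; every barrier here is an electronic energy at B3LYP-D3(BJ)/def2-SVP; the structures are the gas-phase ones throughout, and a solvent model is laid on them in single-point calculations. The barrier of this step is 4.1 kcal/mol in the gas phase, 5.3 kcal/mol in a conductor-like polarizable continuum model of toluene: a change of +1.2 kcal/mol. Taking the 86 counted steps of the class together, a median shift of +1.4 kcal/mol is found, and a span of +0.6 kcal/mol to +1.8 kcal/mol for eight of ten; this step belongs to those counted and lies within that span. When a further step of the class is taken up, to get the barrier in the conductor-like model of toluene, add 1.4 kcal/mol to the one in the gas phase, plus or minus 0.8 kcal/mol (so far does the span reach from its median); such a margin leaves the continuum model's own error aside; more than half of the median shift is margin here (0.8 kcal/mol of 1.4 kcal/mol): the direction carries to a further step, the size much less so. Worked through for this step, 4.1 kcal/mol plus 1.4 kcal/mol equals 5.5 kcal/mol, and the calculation in the conductor-like model of toluene has 5.3 kcal/mol, so that 0.2 kcal/mol lies between the two, inside the margin; the barrier in the gas phase, left as it is, lies 1.2 kcal/mol from the value computed in the conductor-like model of toluene.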